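Question: for the step `C[C@:1]12[C@H]([CH2:2][O:4]1)[CH2:8]2>>C[C:1]1=[O+:4][CH-:2][C@@H]1[CH3:8]`, how high is the barrier at each of the levels applied to the same optimised geometries, and by how much does each differ from the geometry's own level?

Answer. Start from the drawn reactant, `C[C@:1]12[CH2:8][C@H]1[CH2:2][O:4]2`. C1 is a quaternary carbon: it carries a methyl group, the ring oxygen O4, the methylene carbon C8 and the ring-fusion carbon that bears one hydrogen. That fusion carbon is also joined to C8 and to C2, so a three-membered carbocycle and a four-membered oxygen ring share one bond. C2 is a methylene group placed between the fusion carbon and O4, and H2 is one of its two hydrogens.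

In the product, `C[C:1]1=[O+:4][CH-:2][C@@H]1[CH3:8]`, the four-membered ring is still there and the three-membered ring is gone. C1-C8 breaks, which opens the small carbocycle and leaves C8 attached only to the former fusion carbon. C2-H2 breaks and C8-H2 forms, so C8 ends as a methyl group. C1-O4 rises to a double bond, and the drawing places a positive formal charge on O4 and a negative one on C2, which keeps a single hydrogen. The product is neutral overall, with two formal charges on neighbouring ring atoms.

The saddle point and the minima on both sides were optimised at B3LYP-D3(BJ)/def2-SVP; the other levels are single points on those structures. What does the hydrogen shift with ring opening cost, and what does each level make of it? As a convention, energies are given in electronic energy at B3LYP-D3(BJ)/def2-SVP in the gas phase, unless something else is named, and a barrier is counted from the minimum at the reactant end of the path.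

For this step, on the geometries optimised at B3LYP-D3(BJ)/def2-SVP, the saddle point's and those of the minima on both sides, the barrier in electronic energy above the minimum at the reactant end of the path in the gas phase comes to 81.4 kcal/mol at B3LYP-D3(BJ)/def2-SVP, 81.4 kcal/mol at B3LYP/def2-SVP and 85.8 kcal/mol at ωB97M-V/def2-TZVP.

What about the two ends of the path? At the geometry's own level the calculation finds a reaction energy in electronic energy between the minima at the two ends of the path at B3LYP-D3(BJ)/def2-SVP in the gas phase that comes to 37.6 kcal/mol. Leaving out the dispersion term gives a reaction energy in electronic energy between the minima at the two ends of the path at B3LYP/def2-SVP//B3LYP-D3(BJ)/def2-SVP in the gas phase that comes to 37.4 kcal/mol. The third level yields a reaction energy in electronic energy between the minima at the two ends of the path at ωB97M-V/def2-TZVP//B3LYP-D3(BJ)/def2-SVP in the gas phase that comes to 45.1 kcal/mol.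

Now the shifts of the barrier against the geometry's own level, in the same order. As for the dispersion term, at B3LYP-D3(BJ)/def2-SVP, in electronic energy, the D3(BJ) dispersion term moves the barrier, counted from the minimum at the reactant end of the path, by 0.1 kcal/mol, which counts as about the same. For the remaining level, going from B3LYP-D3(BJ)/def2-SVP to ωB97M-V/def2-TZVP//B3LYP-D3(BJ)/def2-SVP, in electronic energy in the gas phase, raises the barrier, counted from the minimum at the reactant end of the path, by 4.3 kcal/mol.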